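Which bonds have to be made and broken in `CC(C)(C)[C:3]1=[C:7](C(F)F)[C:1](=[O:10])[C:5](=[O:6])[O:8]1>>CC(C)(C)[C:3]([C:7](C(F)F)=[C:1]=[O:10])=[O:8].[C-:5]#[O+:6]`, and what stands on each side?

As drawn, from left to right, this step is a loss of carbon monoxide from a furan-2,3-dione to an alpha-oxoketene.

O8-C5 and C5-C1 are the two bonds to break, and both end at C5; no pair of atoms that is apart on the left is joined by a new bond on the right. The left side is one molecule, a five-membered ring of C3, C7, C1, C5 and O8. C1 and C5 are neighbouring ring carbons, each with a double bond to an oxygen outside the ring, O10 on C1 and O6 on C5. C3 and C7 share the ring double bond. A tert-butyl group stands on C3 and a difluoromethyl group on C7. The right side is two molecules. One is the open chain O8, C3, C7, C1, O10, with C1 at the centre of two double bonds, to C7 and to O10. The other is carbon monoxide, made up of C5 and O6 alone, drawn with a triple bond, a formal negative charge on C5 and a formal positive charge on O6. O8-C3 rises to a double bond, C1-C7 rises to a double bond, and C7-C3 drops to a single bond.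

Electronic energies in the gas phase are used throughout; a reaction energy is the difference between the separate, relaxed molecules of the two sides; both levels are run on one set of geometries, from B3LYP-D3(BJ)/def2-SVP. For this step the calculation gives a reaction energy of 22.1 kcal/mol at B3LYP-D3(BJ)/def2-SVP and of 14.0 kcal/mol at B3LYP-D3(BJ)/def2-TZVP; the shift is -8.1 kcal/mol. Over 350 counted steps of this class, shifts run from -7.7 kcal/mol to -6.1 kcal/mol in eight cases of ten, with a median of -6.6 kcal/mol; this step, one of those counted, lies under that span. Given a further step of the class, its reaction energy at B3LYP-D3(BJ)/def2-SVP less 6.6 kcal/mol stands for the one at B3LYP-D3(BJ)/def2-TZVP, allowing 1.1 kcal/mol, as far as that span reaches from the median; the margin is on the shift between the two levels alone, not on how accurate either level is. This step by the rule: 22.1 kcal/mol less 6.6 kcal/mol comes to 15.5 kcal/mol, against 14.0 kcal/mol at B3LYP-D3(BJ)/def2-TZVP; 1.5 kcal/mol apart, outside the margin.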